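Let us begin with what is drawn, and take the 2-furyl member: `C[N@+:2](c1ccco1)([CH2:9][C:5]#[CH:1])[O-:8]>>C[N:2](c1ccco1)[O:8][CH:1]=[C:5]=[CH2:9]`. Four groups sit on N2: a methyl group, the 2-furyl ring, the oxygen O8 and the methylene carbon C9. N2 carries the formal positive charge, O8 the formal negative one, and C9 is bonded to C5 of the triple bond C1-C5. Now the phenyl member: `C[N@@+:2](c1ccccc1)([CH2:9][C:5]#[CH:1])[O-:8]>>C[N:2](c1ccccc1)[O:8][CH:1]=[C:5]=[CH2:9]`. What has been changed? One group, the ring on N2. The 2-furyl ring has five ring atoms, one of them an oxygen, and it is attached through the carbon next to that oxygen. The phenyl ring has six ring atoms, all carbon.

Where does that ring stand relative to the reacting atoms? Follow the chain O8, N2, C9, C5, C1 in the drawing. One bond forms, C1-O8, and one breaks, C9-N2. C5-C9 rises to a double bond, and C1-C5 drops to a double bond. You see, then, that the ring sits directly on N2, an atom that loses a bond.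

That leaves you with some open questions. How high is the barrier in each member? What happens at C9-N2, the bond on the ring's own nitrogen, and what happens at C1-O8? Where does each member end?

Energies come next. Here the level is ωB97M-V/def2-TZVP//B3LYP-D3(BJ)/def2-SVP in the gas phase, energies are told in electronic energy and a barrier is measured from the reactant at its lowest located minimum, save where something else is named. What does the change of ring do to the barrier? Going from the phenyl member to the 2-furyl member lowers the barrier in electronic energy above the reactant at its lowest located minimum at ωB97M-V/def2-TZVP//B3LYP-D3(BJ)/def2-SVP in the gas phase by 1.5 kcal/mol, from 22.6 kcal/mol to 21.1 kcal/mol.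

Now look at each transition state in turn. Bond orders are Wiberg bond orders in the IAO basis, at B3LYP-D3(BJ)/def2-SVP. Take C9-N2 and set it beside C1-O8: which of the two has come further in the 2-furyl member? C9-N2 is further along than C1-O8 at the transition state of the 2-furyl member. And with the other ring? At the transition state of the phenyl member, C9-N2 is further along than C1-O8. Where on the path do these saddle points lie? The transition state is early in both members. What about the two bond lengths, and how evenly the bonds change? The two members are about the same in the C1-O8 distance, the C9-N2 distance, the mean share of their change in bond order that the two forming and breaking bonds have made and the synchronicity, all at the transition state.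

Where does the step end? In the 2-furyl member the product is `[CH2:9]=[C:5]=[CH:1][O:8][N:2](C)c1ccco1`, with O8 bound to C1 and both formal charges gone. For the two members, the reaction energy in electronic energy between the reactant and the product, each at its lowest located minimum at ωB97M-V/def2-TZVP//B3LYP-D3(BJ)/def2-SVP in the gas phase for the phenyl member, -18.3 kcal/mol, is higher than that for the 2-furyl member, -20.2 kcal/mol.

One pair of numbers remains for you to set beside the first, from the level of the geometries: the barrier in electronic energy above the reactant at its lowest located minimum at B3LYP-D3(BJ)/def2-SVP in the gas phase for the 2-furyl member, 10.8 kcal/mol, is lower than that for the phenyl member, 12.6 kcal/mol.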